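`Cl[C:6]([CH:2]=[CH2:7])=[CH2:3].C/[N:8]=[CH:5]/C1OCCO1`

Across five members that differ in the group on C6 of the diene, which computed quantity changes along with the barrier of the ring closure?

The answer starts from the drawn reaction of the chloro member, `Cl[C:6]([CH:2]=[CH2:7])=[CH2:3].C/[N:8]=[CH:5]/C1OCCO1>>C[N:8]1[CH2:7][CH:2]=[C:6](Cl)[CH2:3][C@H:5]1C1OCCO1`. The diene `[CH2:7]=[CH:2][C:6](=[CH2:3])Cl` meets the imine `C/[N:8]=[CH:5]/C1OCCO1`, and the same imine stands in all five members. Two bonds form, C3-C5 and C7-N8, and each joins an end of the diene to one end of the carbon-nitrogen double bond. The reacting atoms form a ring of six atoms at the transition state in all five members. The product `C[N:8]1[CH2:7][CH:2]=[C:6](Cl)[CH2:3][C@H:5]1C1OCCO1` has a ring of six atoms: N8, C7, C2, C6, C3 and C5. C6-C2 rises to a double bond. C3-C6, C2-C7 and C5-N8 drop to a single bond.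

What differs sits on C6, an inner carbon of the diene that takes part in neither new bond. C6 lies one bond from C3 and two bonds from C7. The group there is chloro, fluoro, methyl, bromo or trifluoromethyl. As drawn, the members fall into two groups: the chloro, fluoro and bromo members put a halogen atom directly on C6, as in `C=CC(=C)F`, and the methyl and trifluoromethyl members put a carbon atom there, as in `C=CC(=C)C(F)(F)F`.

How high is the barrier in each member? The setting, unless another is named: electronic energy, ωB97M-V/def2-TZVP//B3LYP-D3(BJ)/def2-SVP, the gas phase, with a barrier measured from the separated molecules. Within the halogen group, the barrier in electronic energy above the separated molecules at ωB97M-V/def2-TZVP//B3LYP-D3(BJ)/def2-SVP in the gas phase for the chloro member, 20.3 kcal/mol, and that for the fluoro member, 21.0 kcal/mol, are about the same. Across the two groups, the barrier in electronic energy above the separated molecules at ωB97M-V/def2-TZVP//B3LYP-D3(BJ)/def2-SVP in the gas phase for the bromo member, 20.0 kcal/mol, and that for the trifluoromethyl member, 19.0 kcal/mol, are about the same. Then the highest barrier in electronic energy above the separated molecules at ωB97M-V/def2-TZVP//B3LYP-D3(BJ)/def2-SVP in the gas phase in the series is 22.1 kcal/mol, for the methyl member. Between them the members cover a range of 3.1 kcal/mol between the lowest and the highest value of the barrier in electronic energy above the separated molecules at ωB97M-V/def2-TZVP//B3LYP-D3(BJ)/def2-SVP in the gas phase in the series.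

Geometry comes next: how far apart do C3 and C5 still stand at the transition state? In rising order of the length of C3-C5 at the transition state: the methyl member, 2.26 Å; the chloro member, 2.30 Å, and the bromo member, 2.31 Å, and the fluoro member, 2.31 Å, and the trifluoromethyl member, 2.31 Å, about the same.

The bond orders are of Wiberg's kind, in the IAO basis, at B3LYP-D3(BJ)/def2-SVP. How far have the two new bonds come at the transition state? The transition state is early in all five members. C3-C5 stands at 35% of its change in bond order at the transition state of the methyl member, and C7-N8 stands at 40% of its change in bond order. C7-N8 and C3-C5 are about equally far along at the transition state of the methyl member. The chloro member, from the halogen group, stands beside it: C3-C5 stands at 33% of its change in bond order at the transition state of the chloro member, and C7-N8 stands at 42% of its change in bond order.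

How evenly do the two new bonds change in each member? The calculation reports a synchronicity of 0.88 at the transition state of the chloro member, a synchronicity of 0.87 at the transition state of the fluoro member and a synchronicity of 0.93 at the transition state of the methyl member. For the remaining two members it reports a synchronicity of 0.86 at the transition state of the bromo member and a synchronicity of 0.85 at the transition state of the trifluoromethyl member.

Now the reaction energies. In rising order of the reaction energy in electronic energy between the separate, relaxed molecules of the two sides at ωB97M-V/def2-TZVP//B3LYP-D3(BJ)/def2-SVP in the gas phase: the trifluoromethyl member, -39.4 kcal/mol; the bromo member, -37.3 kcal/mol, and the chloro member, -37.0 kcal/mol, about the same; the fluoro member, -35.8 kcal/mol, and the methyl member, -35.6 kcal/mol, about the same. Does the reaction energy go along with the barrier here? Among the five members, in every pair that differs in both, the lower barrier in electronic energy above the separated molecules at ωB97M-V/def2-TZVP//B3LYP-D3(BJ)/def2-SVP in the gas phase goes with the lower reaction energy between the separate, relaxed molecules of the two sides; in one further pair the barrier differs though the reaction energy does not.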